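I start with the drawing: `c1ccc([C:8]#[N+:5][S-:9])cc1.C[C:3]#[C:2]c1ccccn1>>C[c:3]1[c:8](-c2ccccc2)[n:5][s:9][c:2]1-c1ccccn1`.

On the left I read the molecule with the phenyl group. That group sits on C8. C8 is triple-bonded to N5, and N5 carries the positive formal charge. S9 is bonded to N5 and carries the negative formal charge. The other molecule is an alkyne. C3 bears a methyl group. C2 bears a pyridine ring, joined through the ring carbon next to the ring nitrogen. On the right, C3, C8, N5, S9 and C2 make up a five-membered ring. The phenyl group is still on C8, the methyl group on C3 and the pyridine ring on C2. Two bonds must form: C8-C3 and S9-C2.

As drawn, from left to right, this step is a 1,3-dipolar cycloaddition of a nitrile sulfide to an alkyne.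

Now I fix where the geometries come from. The saddle point and the minima on both sides were optimised at B3LYP-D3(BJ)/def2-SVP. Every other level here is a single point on those geometries. So I have three questions. What does each other level do to the barrier? How high is the barrier at each level? How much energy lies between the two sides of the reaction? I leave all three open until I reach the numbers. Unless something else is named, an energy here is an electronic energy at B3LYP-D3(BJ)/def2-SVP in the gas phase and a barrier is counted from the separated molecules.

I take the shifts before the barriers, one functional at a time. With B3LYP-D3(BJ)/def2-SVP as the reference, PBE0-D3(BJ)/def2-SVP//B3LYP-D3(BJ)/def2-SVP moves the barrier, counted from the separated molecules, by no more than 0.6 kcal/mol, in electronic energy in the gas phase: the two values count as about the same. I keep that functional and change the basis set. With B3LYP-D3(BJ)/def2-SVP as the reference, PBE0-D3(BJ)/def2-TZVP//B3LYP-D3(BJ)/def2-SVP gives a barrier, counted from the separated molecules, that is 2.3 kcal/mol higher, in electronic energy in the gas phase. One more functional remains. With B3LYP-D3(BJ)/def2-SVP as the reference, ωB97X-D/def2-SVP//B3LYP-D3(BJ)/def2-SVP gives a barrier, counted from the separated molecules, that is 4.5 kcal/mol higher, in electronic energy in the gas phase.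

Now I go through the barriers themselves, in the same order. From the calculation I write down a barrier that comes to 7.8 kcal/mol above the separated molecules, in electronic energy at B3LYP-D3(BJ)/def2-SVP in the gas phase. Beside it I put a barrier that comes to 7.2 kcal/mol above the separated molecules, in electronic energy at PBE0-D3(BJ)/def2-SVP//B3LYP-D3(BJ)/def2-SVP in the gas phase. Then I have a barrier that comes to 10.1 kcal/mol above the separated molecules, in electronic energy at PBE0-D3(BJ)/def2-TZVP//B3LYP-D3(BJ)/def2-SVP in the gas phase. My last entry is a barrier that comes to 12.3 kcal/mol above the separated molecules, in electronic energy at ωB97X-D/def2-SVP//B3LYP-D3(BJ)/def2-SVP in the gas phase.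

That leaves the product side, and I keep the order of levels. The calculation gives a reaction energy that comes to -77.2 kcal/mol between the separate, relaxed molecules of the two sides, in electronic energy at B3LYP-D3(BJ)/def2-SVP in the gas phase. Next I note a reaction energy that comes to -87.5 kcal/mol between the separate, relaxed molecules of the two sides, in electronic energy at PBE0-D3(BJ)/def2-SVP//B3LYP-D3(BJ)/def2-SVP in the gas phase. Then comes a reaction energy that comes to -86.0 kcal/mol between the separate, relaxed molecules of the two sides, in electronic energy at PBE0-D3(BJ)/def2-TZVP//B3LYP-D3(BJ)/def2-SVP in the gas phase. I close with a reaction energy that comes to -83.6 kcal/mol between the separate, relaxed molecules of the two sides, in electronic energy at ωB97X-D/def2-SVP//B3LYP-D3(BJ)/def2-SVP in the gas phase.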